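`O=C(C(F)(F)F)[C@H:4]1[CH:2]=[CH:5][CH2:7][N:9]=[N:3]1`

I start with the bonds. C4-N3 breaks and C7-N9 breaks. Those are the two bonds that have to go, and no pair of atoms that was apart gets joined. Now I read the ring in `O=C([C@H:4]1[CH:2]=[CH:5][CH2:7][N:9]=[N:3]1)C(F)(F)F`: C4, C2, C5, C7, N9, N3, six atoms. C4 carries the trifluoroacetyl group. C7 is a methylene carbon. N9 and N3 share the double bond between the two nitrogens.

Next, the bonds that stay. C2-C5 drops to a single bond. C4-C2 rises to a double bond. C5-C7 rises to a double bond. N9-N3 rises to a triple bond. That leaves `N#N` and the open chain `C=C/C=C\C(=O)C(F)(F)F`. I am done with the drawing.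

The saddle point of this step has the trifluoroacetyl carbonyl group s-cis to the forming C4-C2 double bond. It and the minima on both sides were optimised at B3LYP-D3(BJ)/def2-SVP in the gas phase. Every other level here is a single point on those structures. How high is the saddle point? What number does each level put on it? And what does each level give for the whole reaction?

Unless something else is named, an energy here is an electronic energy at B3LYP-D3(BJ)/def2-SVP in the gas phase, and a barrier is counted from the reactant at its lowest located minimum. I take the geometry's own level, and the calculation finds a barrier of 5.2 kcal/mol in electronic energy above the reactant at its lowest located minimum at B3LYP-D3(BJ)/def2-SVP in the gas phase. Now I switch the basis set, and the same structures carry a barrier of 5.1 kcal/mol in electronic energy above the reactant at its lowest located minimum at B3LYP-D3(BJ)/6-31G(d)//B3LYP-D3(BJ)/def2-SVP in the gas phase. The remaining basis set gives the same structures a barrier of 4.1 kcal/mol in electronic energy above the reactant at its lowest located minimum at B3LYP-D3(BJ)/def2-TZVP//B3LYP-D3(BJ)/def2-SVP in the gas phase.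

Now the whole reaction, from `O=C([C@H]1C=CCN=N1)C(F)(F)F` to the two products apart. At the geometry's own level I write down a -38.1 kcal/mol reaction energy in electronic energy between the separate, relaxed molecules of the two sides at B3LYP-D3(BJ)/def2-SVP in the gas phase. The same end points carry a -37.0 kcal/mol reaction energy in electronic energy between the separate, relaxed molecules of the two sides at B3LYP-D3(BJ)/6-31G(d)//B3LYP-D3(BJ)/def2-SVP in the gas phase. For the remaining level I note a -44.4 kcal/mol reaction energy in electronic energy between the separate, relaxed molecules of the two sides at B3LYP-D3(BJ)/def2-TZVP//B3LYP-D3(BJ)/def2-SVP in the gas phase.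

Back to the saddle point. I set each barrier against the geometry's own level, in the same order as before. Set against B3LYP-D3(BJ)/def2-SVP, B3LYP-D3(BJ)/6-31G(d)//B3LYP-D3(BJ)/def2-SVP moves the barrier, counted from the reactant at its lowest located minimum, by 0.1 kcal/mol, which counts as about the same, both in electronic energy in the gas phase. One level remains. Set against B3LYP-D3(BJ)/def2-SVP, B3LYP-D3(BJ)/def2-TZVP//B3LYP-D3(BJ)/def2-SVP lowers the barrier, counted from the reactant at its lowest located minimum, by 1.1 kcal/mol, both in electronic energy in the gas phase.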